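The first thought on seeing this drawing would be of two molecules closing on each other at both ends: `CC(C)/[CH:8]=[S+:2]/[O-:1].O=[N+]([O-])c1ccc([C:7]#[CH:3])cc1>>CC(C)[C@H:8]1[S:2][O:1][CH:3]=[C:7]1c1ccc([N+](=O)[O-])cc1`. The step drawn here, read from left to right, is a 1,3-dipolar cycloaddition of a sulfine (a thiocarbonyl oxide) to an alkyne. Partner A is `CC(C)/[CH:8]=[S+:2]/[O-:1]`, which bears O1, S2 and C8, and partner B is `[CH:3]#[C:7]c1ccc([N+](=O)[O-])cc1`, which bears C3 and C7.

C8 carries the isopropyl group and a hydrogen, and it is double-bonded to S2, which in turn carries O1. On the other molecule, C3 carries a hydrogen and C7 carries the nitrophenyl ring. Two bonds form, C8-C7 and O1-C3, so a ring of five atoms closes, made up of C8, S2, O1, C3 and C7. C7-C3 drops to a double bond and C8-S2 drops to a single bond.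

The forecaster reasoned that the isopropyl group would push up the filled orbital of the dipole and, probably mistakenly, that it would make C8 the more nucleophilic end, which in a sulfine is normally the oxygen. The forecaster reasoned that the nitrophenyl group would pull down the empty orbital of the alkyne. It concluded that this electronic match would bring the carbon-carbon contact on ahead of the carbon-oxygen contact. The forecaster argued that an alkyne would be a poorer partner than an alkene because its triple bond would have to bend, and that a sulfine would be only a moderately reactive dipole. The forecaster judged that these two points would govern the height of the barrier.

For the geometry, the forecaster expected a moderately uneven transition state. The C8-C7 contact should be the shorter of the two forming bonds. The O1-C3 contact should be the longer, since oxygen reaching a terminal alkyne carbon was expected to trail. The forecaster assumed that both forming bonds would stay well beyond their final lengths and that the triple bond would be only partly bent. It concluded that the transition state would lie midway between the two ends.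

Now to the calculation, and to the energy of the whole step. What follows is electronic energy at B3LYP-D3(BJ)/def2-TZVP on geometries from B3LYP-D3(BJ)/def2-SVP in the gas phase wherever nothing else is named, with each barrier counted from the separated molecules. From one end to the other, the step comes out with a -47.3 kcal/mol reaction energy in electronic energy between the separate, relaxed molecules of the two sides at B3LYP-D3(BJ)/def2-TZVP//B3LYP-D3(BJ)/def2-SVP in the gas phase.

How high is the climb between those ends? One way in is to ask what it costs to bend each molecule into its saddle-point shape, and what the bent molecules then give back to each other. The electronic distortion energy of partner A at B3LYP-D3(BJ)/def2-SVP in the gas phase, 10.9 kcal/mol, is larger than that of partner B, 9.5 kcal/mol. The 10.9 kcal/mol of electronic energy to distort partner A, the 9.5 kcal/mol of electronic energy to distort partner B and the electronic interaction energy of -12.5 kcal/mol between them add up to the barrier of 7.9 kcal/mol in electronic energy above the separated molecules at B3LYP-D3(BJ)/def2-SVP in the gas phase. Next comes a barrier in electronic energy above the separated molecules at B3LYP-D3(BJ)/def2-TZVP//B3LYP-D3(BJ)/def2-SVP in the gas phase that comes to 16.9 kcal/mol. The blind forecast of 22.0 kcal/mol for the barrier in electronic energy above the separated molecules at B3LYP-D3(BJ)/def2-TZVP//B3LYP-D3(BJ)/def2-SVP in the gas phase was 5.1 kcal/mol too high.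

What about the frontier orbitals of the separate molecules? The gap from the HOMO of partner B to the LUMO of partner A at B3LYP-D3(BJ)/def2-SVP, 5.4 eV, is larger than the gap from the HOMO of partner A to the LUMO of partner B at B3LYP-D3(BJ)/def2-SVP, 3.8 eV.

The geometry is the next question, and the finished ring is the place to begin. The path ends with C8-C7 at 1.52 Å at the product end of the path and O1-C3 at 1.34 Å. Going back to the saddle point, the optimised structure has C8-C7 at 2.46 Å at the transition state. The forecast of 2.25 Å for C8-C7 was 0.21 Å too short. The carbon-oxygen contact in that structure stands at O1-C3 at 1.89 Å. The forecast of 2.40 Å for O1-C3 was 0.51 Å too long.

Lengths alone leave open how much bonding is present at that point, so the electrons come next. The charges are IAO charges and the bond orders are of Wiberg's kind, in the IAO basis, at B3LYP-D3(BJ)/def2-SVP. The two new contacts carry a bond order of 0.24 for C8-C7 at the transition state and a bond order of 0.44 for O1-C3. The old bonds of the two partners carry a bond order of 1.41 for C8-S2, a bond order of 2.37 for C7-C3 and a bond order of 1.09 for S2-O1. Across the gap between the molecules, partner A has given up 0.08 e of charge at the transition state, and partner B has taken up 0.08 e of charge at the transition state. Along the path the bonds change in one stage.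

How far along is the saddle point, then? C8-C7 has covered 24% of the way to its product bond order at the transition state, and O1-C3 has covered 38% of the way to its product bond order. On average the two forming bonds stand at 31% of their change in bond order, and the structure has a synchronicity of 0.77 at the transition state. The blind forecast that the transition state would be central does not hold: the transition state is early.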